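What barrier and what transition state belong to the step `CO[c:4]1[cH:7][cH:2]o[cH:6]1.c1coc([CH:3]=[O:8])n1>>CO[C:4]1=[CH:7][C@@H:2]2O[C@H:6]1[C@@H:3](c1ncco1)[O:8]2`?

The first thought on seeing these structures would be that the methoxy group on C4 should push electron density into the ring and make C6 the nucleophilic end of the diene.

As drawn, from left to right, this step is a hetero-Diels-Alder reaction of a diene with a heterodienophile.

Partner A is `CO[c:4]1[cH:7][cH:2]o[cH:6]1`, which bears C2, C4, C6 and C7, and partner B is `[O:8]=[CH:3]c1ncco1`, which bears C3 and O8. C4 carries the methoxy group and is bonded to C6 and C7. C6 and C2 are the two ring carbons bonded to the ring oxygen. C3 is the aldehyde carbon on the oxazole ring, and O8 is its oxygen. Two bonds form, C6-C3 and C2-O8. C3-O8 drops to a single bond, C4-C7 rises to a double bond, and C6-C4 and C7-C2 drop to single bonds. The reacting atoms make up a ring of six atoms on the exo path.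

The forecaster reasoned that C3 would be the electrophilic end of the carbonyl, with the oxazole ring drawing density away from it. It expected C6 and C3 to bond strongly as a matched pair. It reasoned that C2 would be a less activated carbon and that O8 would be a poor partner. The forecaster therefore expected C6-C3 to be fairly short at the transition state and C2-O8 to be considerably longer. It expected the geometry as a whole to sit roughly midway between reactants and product. The forecaster reasoned that the barrier must pay for disrupting the furan ring. The push-pull activation should offset that cost only in part, and the carbonyl oxygen should be a reluctant terminus.

Now the calculation. The optimised transition state has a single imaginary frequency of 463i cm-1. Along the path, the new carbon-carbon bond shows a C6-C3 distance of 1.58 Å at the product end of the path and a C6-C3 distance of 1.83 Å at the transition state. The forecast of 2.02 Å for C6-C3 proved 0.19 Å too long. The new carbon-oxygen bond shows a C2-O8 distance of 1.46 Å at the product end of the path and a C2-O8 distance of 2.00 Å at the transition state. The forecast of 2.45 Å for C2-O8 proved 0.45 Å too long.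

How far have the two new bonds come? Here by bond order is meant the Wiberg bond order in the IAO basis, by charge the IAO charge, at B3LYP-D3(BJ)/def2-SVP. The saddle point has a C6-C3 bond order of 0.62 at the transition state and a C2-O8 bond order of 0.38. The bonds of the reacting ring stand at a C4-C7 bond order of 1.50, a C6-C4 bond order of 1.11 and a C3-O8 bond order of 1.31. C6-C3 has covered 67% of the way to its product bond order, and C2-O8 has covered 43% of the way to its product bond order. On average the two forming bonds stand at 55% of their change in bond order. The blind forecast that the transition state would be central holds: this is a central transition state. The structure carries a synchronicity of 0.78 at the transition state, and the path has a single stage.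

Next, the orbitals and the charge. In the calculation the separated partners have the HOMO of partner A at -5.9 eV at B3LYP-D3(BJ)/def2-SVP and the LUMO of partner B at -2.3 eV at B3LYP-D3(BJ)/def2-SVP. The gap from the HOMO of partner B to the LUMO of partner A at B3LYP-D3(BJ)/def2-SVP, 7.9 eV, is larger than the gap from the HOMO of partner A to the LUMO of partner B at B3LYP-D3(BJ)/def2-SVP, 3.6 eV. Across the reacting atoms, partner A has given up 0.37 e of charge at the transition state, and partner B has taken up 0.37 e of charge at the transition state.

That leaves the energies. For these, the setting, unless another is named: electronic energy, ωB97M-V/def2-TZVP//B3LYP-D3(BJ)/def2-SVP, the gas phase, with a barrier measured from the separated molecules. Reaching the saddle point costs each partner distortion, and the electronic distortion energy of partner B at B3LYP-D3(BJ)/def2-SVP in the gas phase, 20.6 kcal/mol, is smaller than that of partner A, 29.5 kcal/mol. The 29.5 kcal/mol of electronic energy to distort partner A, the 20.6 kcal/mol of electronic energy to distort partner B and the electronic interaction energy of -31.7 kcal/mol between them add up to the barrier of 18.4 kcal/mol in electronic energy above the separated molecules at B3LYP-D3(BJ)/def2-SVP in the gas phase. The step as a whole carries a reaction energy of -4.7 kcal/mol in electronic energy between the separate, relaxed molecules of the two sides at ωB97M-V/def2-TZVP//B3LYP-D3(BJ)/def2-SVP in the gas phase. For the climb itself, the calculation arrives at a barrier that comes to 17.6 kcal/mol in electronic energy above the separated molecules at ωB97M-V/def2-TZVP//B3LYP-D3(BJ)/def2-SVP in the gas phase. The blind forecast of 22.0 kcal/mol for the barrier in electronic energy above the separated molecules at ωB97M-V/def2-TZVP//B3LYP-D3(BJ)/def2-SVP in the gas phase proved 4.4 kcal/mol too high.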